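The bonds to make and break get read off by their atom labels in this drawing: `C/[CH:5]=[CH:9]/[CH-:7][N+:3](c1c(F)c(F)c(F)c(F)c1F)=[CH2:2]>>C[C@@H:5]1[CH2:2][N:3](c2c(F)c(F)c(F)c(F)c2F)[CH:7]=[CH:9]1`. The step drawn here, read from left to right, is a 1,5-electrocyclisation of a C-vinyl azomethine ylide.

The molecule on the left is an open chain with formal charges on two neighbouring atoms. It starts at a methyl group on C5, runs on through C9 and C7 to N3, and ends at C2, a methylene end. N3 carries the formal plus charge and a pentafluorophenyl ring, and it is drawn double to C2. C7 carries the formal minus charge and one hydrogen. C9-C5 is drawn as a trans double bond, with the methyl group and C7 on opposite sides of it, and C5 and C9 have one hydrogen each. The molecule on the right is a neutral five-membered ring with one nitrogen in it. C2-C5 is the new bond, the one bond that forms, and it ties the methylene carbon to the carbon that bears the methyl group. No bond is drawn as breaking outright. N3-C2 drops to a single bond and C9-C5 drops to a single bond, while C7-C9 rises to a double bond. Neither formal charge appears on the right. There N3 has three carbon partners: C2, C7 and the attached carbon of the pentafluorophenyl ring. C5 has four different partners, hydrogen, the methyl group, C2 and C9, and the drawing gives it one fixed configuration.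

The geometries come from B3LYP-D3(BJ)/def2-SVP and stay the same at both levels; each reaction energy is taken between the reactant and the product, each at its lowest located minimum; electronic energies in the gas phase are used throughout. This step's reaction energy is -44.6 kcal/mol at B3LYP-D3(BJ)/def2-SVP and -50.5 kcal/mol at ωB97M-V/def2-TZVP, a shift of -5.9 kcal/mol. Within the class, over 169 counted steps, the median shift is -6.9 kcal/mol and eight of ten fall between -8.1 kcal/mol and -4.1 kcal/mol; this step is among those counted and lies inside that span. With a further step of this class in hand, its reaction energy at B3LYP-D3(BJ)/def2-SVP less 6.9 kcal/mol stands for the one at ωB97M-V/def2-TZVP, allowing 2.8 kcal/mol, that span's farthest reach from its median; that margin is on the change of level alone. For this step the rule yields -44.6 kcal/mol less 6.9 kcal/mol, that is -51.5 kcal/mol, where ωB97M-V/def2-TZVP gives -50.5 kcal/mol, a gap of 1.0 kcal/mol, inside the margin; if the 6.9 kcal/mol is left out, the gap comes to 5.9 kcal/mol.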